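What does "the barrier" of the step `C1CC1[N+:7](=[CH2:3])[O-:1].CN(C)[C:8]#[N:5]>>CN(C)[C:8]1=[N:5][CH2:3][N:7](C2CC2)[O:1]1` mean, given that one saddle point can be quoted as several numbers?

Two new bonds form, C3-N5 and O1-C8. No bond breaks outright as drawn: C3-N7 drops to a single bond, and N5-C8 drops from a triple to a double bond. The step drawn here, read from left to right, is a 1,3-dipolar cycloaddition of a nitrone to a nitrile. The methylene carbon C3 of the nitrone `[CH2:3]=[N+:7]([O-:1])C1CC1` joins the nitrile nitrogen N5 of `CN(C)[C:8]#[N:5]`, and the oxygen O1 of the nitrone joins the nitrile carbon C8, which keeps its dimethylamino group. The cyclopropyl group stays on N7 throughout. The ring of the product `CN(C)[C:8]1=[N:5][CH2:3][N:7](C2CC2)[O:1]1` has five atoms: O1, C8, N5, C3 and N7.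

Three things are open. How high is the saddle point between these two ends? From which starting point is that height counted? How far does the number move when another method evaluates the energy on the same structures?

For the answer, barriers are counted from the separated molecules; unless something else is named they are given in electronic energy, in the gas phase, at ωB97M-V/def2-TZVP//B3LYP-D3(BJ)/def2-SVP. The calculation gives this cycloaddition a barrier of 13.0 kcal/mol in electronic energy above the separated molecules at ωB97M-V/def2-TZVP//B3LYP-D3(BJ)/def2-SVP in the gas phase.

The two partners also form a complex, and this minimum at the reactant end of the path is a starting point of its own. The same saddle point has a barrier of 17.8 kcal/mol in electronic energy above the complex of the two partners at ωB97M-V/def2-TZVP//B3LYP-D3(BJ)/def2-SVP in the gas phase. How far apart do the two zeros lie with the method that built the geometries? Counted from the complex of the two partners the barrier in electronic energy at B3LYP-D3(BJ)/def2-SVP in the gas phase is 7.0 kcal/mol higher than counted from the separated molecules. Keep basis-set superposition in mind: with a double-zeta basis, partners that sit close use each other's basis functions, so the complex and the saddle point both come out a few kcal/mol too low relative to the separated molecules.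

The last question leaves the structures untouched and changes only the method that evaluates the energy. Keeping the structures of the saddle point and of the minima on both sides as B3LYP-D3(BJ)/def2-SVP gave them, the barrier in electronic energy above the separated molecules in the gas phase is 9.4 kcal/mol at B3LYP-D3(BJ)/def2-SVP, 13.5 kcal/mol at M06-2X/6-311+G(d,p), 14.5 kcal/mol at M06-2X/def2-TZVP, 15.7 kcal/mol at ωB97X-D/def2-TZVP and 13.0 kcal/mol at ωB97M-V/def2-TZVP. Each of these values belongs to the same saddle point, and each can also be read against the value from the method of the geometry. One of the functionals appears with two basis sets. Going from B3LYP-D3(BJ)/def2-SVP to M06-2X/6-311+G(d,p)//B3LYP-D3(BJ)/def2-SVP, in electronic energy in the gas phase, raises the barrier, counted from the separated molecules, by 4.1 kcal/mol. With the other basis set, going from B3LYP-D3(BJ)/def2-SVP to M06-2X/def2-TZVP//B3LYP-D3(BJ)/def2-SVP, in electronic energy in the gas phase, raises the barrier, counted from the separated molecules, by 5.1 kcal/mol. The third shift belongs to a different functional, and going from B3LYP-D3(BJ)/def2-SVP to ωB97X-D/def2-TZVP//B3LYP-D3(BJ)/def2-SVP, in electronic energy in the gas phase, raises the barrier, counted from the separated molecules, by 6.3 kcal/mol.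

Where does the step lead, from the complex at one end to the five-membered ring of the product at the other? The path has a reaction energy in electronic energy between the minima at the two ends of the path at B3LYP-D3(BJ)/def2-SVP in the gas phase that comes to -25.5 kcal/mol. The step has a reaction energy in electronic energy between the minima at the two ends of the path at ωB97M-V/def2-TZVP//B3LYP-D3(BJ)/def2-SVP in the gas phase that comes to -29.5 kcal/mol.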